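Between the diene `C[C:6]([CH:3]=[CH2:8])=[CH2:2]` and the dienophile `C/[N:4]=[CH:9]/C1CC1`, two new bonds have to be made: each end of the diene, C2 and C8, must take one of the two atoms C9 and N4. What has to change in the old bonds? C9-N4 drops to a single bond. C8-C3 drops to a single bond, C6-C2 drops to a single bond, and C3-C6 rises to a double bond. No bond has to break outright; that much can be read from the drawing.

What the drawing leaves open is the pairing. In one pairing C8-C9 forms and C2-N4 forms, as in `C[C:6]([CH:3]=[CH2:8])=[CH2:2].C/[N:4]=[CH:9]/C1CC1>>C[C:6]1=[CH:3][CH2:8][C@H:9](C2CC2)[N:4](C)[CH2:2]1`, and the product is `C[C:6]1=[CH:3][CH2:8][C@H:9](C2CC2)[N:4](C)[CH2:2]1`; these paths go by the name para. In the other C2-C9 forms and C8-N4 forms, as in `C[C:6]([CH:3]=[CH2:8])=[CH2:2].C/[N:4]=[CH:9]/C1CC1>>C[C:6]1=[CH:3][CH2:8][N:4](C)[C@@H:9](C2CC2)[CH2:2]1`, and the product is `C[C:6]1=[CH:3][CH2:8][N:4](C)[C@@H:9](C2CC2)[CH2:2]1`; these paths go by the name meta. Each pairing comes in two forms, exo and endo, a name that goes by the cyclopropyl group on C9. That makes four paths from the same two molecules: exo para, endo para, endo meta and exo meta.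

Three things have to be known. How far have the new bonds come at each transition state? How high does each transition state stand? And which property of those transition states goes along with the barrier?

On all four paths the reacting atoms form a ring of six atoms at the transition state. The next questions need a definition: the charges are IAO charges and the bond orders are of Wiberg's kind, in the IAO basis, at B3LYP-D3(BJ)/def2-SVP. Start with the exo para path: the two forming bonds have made 39% of their change in bond order on average at the transition state of the exo para path, and the transition state of the exo para path is early. The endo para path comes next: the two forming bonds have made 41% of their change in bond order on average at the transition state of the endo para path, and the transition state of the endo para path is central. Then the endo meta path: the two forming bonds have made 41% of their change in bond order on average at the transition state of the endo meta path, and the transition state of the endo meta path is central. Then the exo meta path: the two forming bonds have made 39% of their change in bond order on average at the transition state of the exo meta path, and the transition state of the exo meta path is early.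

Height is still unknown, and a height needs a convention: energies are given in electronic energy at ωB97M-V/def2-TZVP//B3LYP-D3(BJ)/def2-SVP in the gas phase and a barrier is counted from the separated molecules, unless something else is named. Where do the four paths end? Across the set, in rising order of the reaction energy in electronic energy between the separate, relaxed molecules of the two sides at ωB97M-V/def2-TZVP//B3LYP-D3(BJ)/def2-SVP in the gas phase: the endo meta path, -33.1 kcal/mol, and the exo meta path, -33.1 kcal/mol, and the endo para path, -33.0 kcal/mol, and the exo para path, -33.0 kcal/mol, about the same. And the transition states themselves? Across the set, in rising order of the barrier in electronic energy above the separated molecules at ωB97M-V/def2-TZVP//B3LYP-D3(BJ)/def2-SVP in the gas phase: the exo meta path, 25.9 kcal/mol; the exo para path, 27.2 kcal/mol, and the endo meta path, 27.9 kcal/mol, about the same; the endo para path, 30.0 kcal/mol.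

Now the pairs, one at a time. Put the two exo paths beside each other: the barrier in electronic energy above the separated molecules at ωB97M-V/def2-TZVP//B3LYP-D3(BJ)/def2-SVP in the gas phase of the exo para path lies 1.3 kcal/mol above that of the exo meta path. In the calculation, the exo meta path is favoured over the exo para path, of the paths computed. What of exo against endo within the meta pairing? The barrier in electronic energy above the separated molecules at ωB97M-V/def2-TZVP//B3LYP-D3(BJ)/def2-SVP in the gas phase of the endo meta path lies 2.0 kcal/mol above that of the exo meta path. And the endo para path? The barrier in electronic energy above the separated molecules at ωB97M-V/def2-TZVP//B3LYP-D3(BJ)/def2-SVP in the gas phase of the endo para path lies 4.1 kcal/mol above that of the exo meta path.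

What tells these transition states apart? One thing to check is how evenly the two new bonds have come. In rising order of the synchronicity at the transition state: the exo meta path, 0.59; the exo para path, 0.65; the endo meta path, 0.91, and the endo para path, 0.92, about the same. On the exo paths, which of the two new bonds has come further? At the transition state of the exo meta path, C8-N4 is further along than C2-C9, and at the transition state of the exo para path, C2-N4 is further along than C8-C9.

Next, charge, atom by atom. The diene end that meets C9 is C8 on the para paths and C2 on the meta paths. The calculation shows a charge of -0.34 e on C8 at the transition state of the exo para path, beside a charge of -0.31 e on C8 at the transition state of the endo para path. For the other pairing it shows a charge of -0.37 e on C2 at the transition state of the exo meta path, beside a charge of -0.32 e on C2 at the transition state of the endo meta path. And N4, the atom that takes the new bond to the diene? In rising order of the charge on N4 at the transition state: the endo meta path, -0.26 e, and the endo para path, -0.26 e, about the same; the exo para path, -0.20 e, and the exo meta path, -0.18 e, about the same. Does the charge on N4 at the transition state go along with the barrier here? Among the four paths, in every pair that differs in both, the lower barrier in electronic energy above the separated molecules at ωB97M-V/def2-TZVP//B3LYP-D3(BJ)/def2-SVP in the gas phase goes with the less negative charge on N4 at the transition state; in two further pairs the barrier differs though that charge does not.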